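`Clc1cc[c:6](=[O:3])[nH:9]n1.[OH2:4]`

Let us begin with what the board shows. We have a six-membered ring holding two adjacent nitrogens. C6 carries O3 as a carbonyl group, and its ring neighbour N9 carries the hydrogen H9. The other ring nitrogen sits next to the carbon that bears the chlorine, and two other ring carbons, each with its hydrogen, link that carbon back to C6. The second partner is one water molecule, with O4 as its oxygen and H4 as one of its hydrogens. As drawn, the reaction is `Clc1cc[c:6](=[O:3])[nH:9]n1.[OH2:4]>>Clc1cc[c:6]([OH:3])[n:9]n1.[OH2:4]`.

As drawn, from left to right, this step is a tautomerisation by a 1,3-proton shift over one relay molecule.

Now the bookkeeping on the drawing. Two bonds form, H9-O4 and O3-H4, and two break, H9-N9 and O4-H4. O4 gives up H4 and takes on H9, so the relay molecule is again a water on the right-hand side. On that side C6 bears a hydroxyl group, N9 has no hydrogen, and C6-O3 drops to a single bond.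

Let us fix our terms for the numbers: unless something else is named, an energy here is an electronic energy at B3LYP-D3(BJ)/ma-def2-SVP (with p functions on hydrogen) in a conductor-like polarizable continuum model of water and a barrier is counted from the complex of the two partners; the geometries were optimised in that medium too. Bond orders are Wiberg bond orders in the IAO basis.

We watch O3 and O4 and the two hydrogens H4 and H9 on the way up. In the calculation, the point at 23% of the stretch of the path in which the bonds change has an electronic energy at B3LYP-D3(BJ)/ma-def2-SVP (with p functions on hydrogen) in a conductor-like polarizable continuum model of water of 4.1 kcal/mol above the complex of the two partners, with 1.65 Å for H9-O4 (bond order 0.13), 1.59 Å for O3-H4 (0.16), 1.04 Å for H9-N9 (0.75), 1.00 Å for O4-H4 (0.72).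

How high is the pass? The calculation finds a barrier of 17.2 kcal/mol in electronic energy above the complex of the two partners at B3LYP-D3(BJ)/ma-def2-SVP (with p functions on hydrogen) in a conductor-like polarizable continuum model of water. The second level gives a barrier of 18.3 kcal/mol in electronic energy above the complex of the two partners at ωB97M-V/def2-TZVP//B3LYP-D3(BJ)/ma-def2-SVP (with p functions on hydrogen) in a conductor-like polarizable continuum model of water.

Where does the transition state lie on the way? The transition state comes at 54% of the stretch of the path in which the bonds change. And how far have the bond changes come there? Judged by how far the bond changes have come at the transition state, 51% on average (under 40% early, over 60% late), the transition state is central; the per cent of the stretch says where it lies on the way, which is another measure.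

Do the bonds change together or one after the other? Along the path H9-O4 and H9-N9 change together, and along the path O3-H4 and O4-H4 change together. Along the path the bonds change in one stage.

At the transition state, how do the two new bonds compare? At the transition state, H9-O4 is further along than O3-H4. How do the two bonds at H4 stand there? O3-H4 and O4-H4 are about equally far along at the transition state.

We now read the same four bonds once more: O3-H4 and H9-O4, which form, and H9-N9 and O4-H4, which break. Next on the path, the point at 98% of the stretch of the path in which the bonds change has an electronic energy at B3LYP-D3(BJ)/ma-def2-SVP (with p functions on hydrogen) in a conductor-like polarizable continuum model of water of 7.8 kcal/mol above the complex of the two partners, with 0.99 Å for H9-O4 (bond order 0.72), 1.01 Å for O3-H4 (0.69), 1.74 Å for H9-N9 (0.15), 1.64 Å for O4-H4 (0.16). For the step as a whole, the calculation arrives at a 7.0 kcal/mol reaction energy in electronic energy between the minima at the two ends of the path at B3LYP-D3(BJ)/ma-def2-SVP (with p functions on hydrogen) in a conductor-like polarizable continuum model of water.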